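Student: If I quote a barrier for this ethyl shift, how far does the number depend on the level that I name with it?

Tutor: Let us begin with the structures as drawn. The reactant is `C[CH2:6]/[NH+:7]=[C:8](/N)O[CH2-:9]`. C8 is the centre of the molecule and carries three heteroatoms: an amino group, the nitrogen N7, and an oxygen. N7 bears a hydrogen, a formal positive charge and an ethyl group, whose methylene carbon is C6. The oxygen on C8 carries C9, a methylene end with a formal negative charge. The two formal charges thus sit in one molecule, held apart by C8 and the oxygen.

The product is `[H]/[N:7]=[C:8](\N)O[CH2:9][CH2:6]C`. Here the ethyl group has left the nitrogen and sits on the former carbanion carbon. In bonds, C9-C6 forms and C6-N7 breaks, all in the same step. What was a methylene end on oxygen has become a propoxy chain, N7 keeps only its hydrogen, and both formal charges are gone.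

The saddle point of this step, and the minima on both sides of it, were optimised at B3LYP-D3(BJ)/def2-SVP in the gas phase. The other levels were then applied as single points on those same structures. Two questions are open. By how much does the barrier differ when one of these other levels replaces the geometry's own? And how high is the barrier at each of them?

A convention comes in ahead of any number: energies are given in electronic energy at B3LYP-D3(BJ)/def2-SVP in the gas phase, unless something else is named, and a barrier is counted from the minimum at the reactant end of the path.

Now the shifts, one level after another. Begin with the level that shares its basis set with the geometry's own: going from B3LYP-D3(BJ)/def2-SVP to B3LYP/def2-SVP//B3LYP-D3(BJ)/def2-SVP, in electronic energy in the gas phase, moves the barrier, counted from the minimum at the reactant end of the path, by 0.8 kcal/mol, which counts as about the same. Next comes a level with a different name in both parts: going from B3LYP-D3(BJ)/def2-SVP to M06-2X/def2-TZVP//B3LYP-D3(BJ)/def2-SVP, in electronic energy in the gas phase, raises the barrier, counted from the minimum at the reactant end of the path, by 1.2 kcal/mol. For the remaining level, going from B3LYP-D3(BJ)/def2-SVP to ωB97M-V/def2-TZVP//B3LYP-D3(BJ)/def2-SVP, in electronic energy in the gas phase, raises the barrier, counted from the minimum at the reactant end of the path, by 1.4 kcal/mol.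

Those are the differences. You asked what to quote, and for that you need the barriers themselves, each with the name of its level beside it. In the same order of levels as the shifts, with the saddle point and the minima on both sides kept as optimised at B3LYP-D3(BJ)/def2-SVP, the barrier in electronic energy above the minimum at the reactant end of the path in the gas phase comes to 30.9 kcal/mol at B3LYP-D3(BJ)/def2-SVP, 31.7 kcal/mol at B3LYP/def2-SVP, 32.1 kcal/mol at M06-2X/def2-TZVP and 32.3 kcal/mol at ωB97M-V/def2-TZVP.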